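At the reactant end of the path the two partners are as drawn: the sulfine `CC(C)/[CH:5]=[S+:9]/[O-:1]` and the alkene `CN(C)C(=O)[CH:3]=[CH2:7]`. In the sulfine, C5 carries the isopropyl group and one hydrogen and is joined by a double bond to S9, which bears a formal positive charge and is bonded to O1, which bears a formal negative charge. In the alkene, C3 carries the dimethylcarbamoyl group and one hydrogen and is joined by a double bond to C7, a methylene end. The reaction as drawn is `CC(C)/[CH:5]=[S+:9]/[O-:1].CN(C)C(=O)[CH:3]=[CH2:7]>>CC(C)[C@@H:5]1[S:9][O:1][CH2:7][C@H:3]1C(=O)N(C)C`.

As drawn, from left to right, this step is a 1,3-dipolar cycloaddition of a sulfine (a thiocarbonyl oxide) to an alkene.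

Comparing the two sides of the drawing gives the bonds at stake. Two bonds form: C5-C3 links the substituted carbon of the sulfine to the substituted carbon of the alkene, and O1-C7 links the oxygen to the methylene end. C5-S9 and C3-C7 each drop to a single bond. S9-O1 is drawn single on both sides, while the formal charges on S9 and O1 are gone in the product. Read round the product ring, the atoms run C5, S9, O1, C7, C3, a ring of five atoms. Both C5 and C3 are stereocentres in the product as drawn. This path has an exo transition state, s-trans at the carbonyl group on C3.

The drawing ends there; distances and energies come from the calculation. The level is B3LYP-D3(BJ)/def2-SVP in the gas phase and the energies are given in electronic energy, unless something else is named; a barrier is counted from the complex of the two partners. By bond order is meant the Wiberg bond order in the IAO basis, by charge the IAO charge.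

The atom pairs to watch are C5 with C3 and O1 with C7. At 1% of the stretch of the path in which the bonds change the electronic energy at B3LYP-D3(BJ)/def2-SVP in the gas phase is 7.0 kcal/mol above the complex of the two partners, with C5-C3 at 2.76 Å (bond order 0.04), O1-C7 at 2.66 Å (0.06).

Where does the transition state lie? The transition state lies at 51% of the stretch of the path in which the bonds change. Judged by how far the bond changes have come, the transition state is early. Along the path the bonds change in one stage.

How high does the transition state stand? The calculation gives a barrier in electronic energy above the complex of the two partners at B3LYP-D3(BJ)/def2-SVP in the gas phase that comes to 16.6 kcal/mol. Beside it stands a barrier in electronic energy above the complex of the two partners at ωB97M-V/def2-TZVP//B3LYP-D3(BJ)/def2-SVP in the gas phase that comes to 24.7 kcal/mol.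

Beyond the transition state, the pairs to read are again C5 with C3 and O1 with C7. At 98% of the stretch of the path in which the bonds change the electronic energy at B3LYP-D3(BJ)/def2-SVP in the gas phase is 20.4 kcal/mol below the complex of the two partners, with C5-C3 at 1.72 Å (bond order 0.91), O1-C7 at 1.52 Å (0.92).

At 98% of that stretch the path is not yet at its end: the energy there lies 11.7 kcal/mol above the minimum at the product end of the path. The path closes with a -32.1 kcal/mol reaction energy in electronic energy between the minima at the two ends of the path at B3LYP-D3(BJ)/def2-SVP in the gas phase. Oxidised sulfur needs a larger basis than def2-SVP. B3LYP-D3(BJ)/def2-SVP puts this step's reaction energy too low: on the same geometries ωB97M-V/def2-TZVP gives -26.6 kcal/mol.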